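`N#CC[N:2]=[N+:1]=[N-:9].C/[CH:3]=[CH:8]\C#N>>C[C@H:3]1[N:9]=[N:1][N:2](CC#N)[C@H:8]1C#N`

`N#CC[N:2]=[N+:1]=[N-:9].CO/[CH:8]=[CH:3]\C>>CO[C@H:8]1[N:2](CC#N)[N:1]=[N:9][C@H:3]1C`

Read from left to right, both reactions drawn here are of one class: each is a 1,3-dipolar cycloaddition of an azide to an alkene.

The cyano member and the methoxy member differ at one place: C8 of the alkene bears a cyano group in the cyano member and a methoxy group in the methoxy member. The rest of the two drawings is the same. The azide in both is azidoacetonitrile, a chain of N2, N1 and N9 with a cyanomethyl group on N2, a formal positive charge on N1 and a formal negative charge on N9. The alkene in both carries a methyl group on C3 and one hydrogen on each of C3 and C8. In both reactions two bonds form, N2-C8 and N9-C3, and no bond is drawn as breaking. In the same step the C8-C3 double bond drops to a single bond, and N2-N1 drops to a single bond. N1-N9 is drawn as a double bond on both sides of the arrow. The changed group sits on a reacting atom: C8 takes up the new bond to N2, and C3, its neighbour, takes up the new bond to N9. Each product is a triazoline, a ring of five atoms in the order N2, N1, N9, C3, C8, with the cyanomethyl group on N2, the methyl group on C3, and the cyano or methoxy group on C8. C3 and C8 are drawn as stereocentres in both products.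

The geometries come from the gas phase for both media; the numbers compared are electronic energies at B3LYP-D3(BJ)/def2-SVP; the two barriers have the same kind of zero: the separated molecules; gaps of 1.0 kcal/mol or less are left uncalled.

In the gas phase the barrier is 14.1 kcal/mol for the cyano member and 9.0 kcal/mol for the methoxy member; between the two lies a gap of 5.1 kcal/mol, the methoxy member being the lower.

The cyano member comes to a barrier of 16.6 kcal/mol in a conductor-like polarizable continuum model of acetonitrile, the methoxy member to one of 11.2 kcal/mol: the methoxy member has the lower barrier, by 5.4 kcal/mol.

Set against the gas phase, the conductor-like model of acetonitrile moves the cyano member's barrier by +2.5 kcal/mol and the methoxy member's by +2.2 kcal/mol; the gap, the methoxy member's barrier less the cyano member's, goes from -5.1 kcal/mol to -5.4 kcal/mol: a move of 0.3 kcal/mol.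

With 490 pairs of 505 reactions of this class counted, by size, the median move is 1.4 kcal/mol for a barrier and 0.5 kcal/mol for a gap, and eight gaps of ten move by 1.1 kcal/mol or less; 278 of the pairs have a gap that is called in the gas phase: in the conductor-like model of acetonitrile the order is kept in 228 of these, turned round in none and too close to call in 50; this pair is among those counted.

For a further pair of this class, the gap in the gas phase stands for the gap in the conductor-like model of acetonitrile, give or take 1.1 kcal/mol in eight cases of ten; a barrier by itself moves by 1.4 kcal/mol in the median, at least twice as far as a gap (0.5 kcal/mol); what is counted is what the change of medium does to a pair's gap, not the error of the continuum model.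

Worked on this pair: a move of 0.3 kcal/mol, within the allowance of 1.1 kcal/mol; the pair's order holds: the methoxy member has the lower barrier in the gas phase and in the conductor-like model of acetonitrile.

How often such an estimate holds was counted on some computed cases of the class; for further cases it may hold less often.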